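`c1ccc([C:3]#[N+:1][CH2-:6])cc1.COC(=O)OC[C:5]#[CH:8]>>COC(=O)OC[C:5]1=[CH:8][CH2:6][N:1]=[C:3]1c1ccccc1`

`[CH:3]#[N+:1][CH2-:6].COC(=O)OC[C:5]#[CH:8]>>COC(=O)OC[C:5]1=[CH:8][CH2:6][N:1]=[CH:3]1`

Taken from left to right as drawn, each of the two reactions is a 1,3-dipolar cycloaddition of a nitrile ylide to an alkyne.

The phenyl member and the hydrogen member start from the same alkyne, in which a triple bond joins C5 and C8, C8 carries a hydrogen atom, and C5 carries a methylene group linked through oxygen to a methyl carbonate. Their nitrile ylides have the same atom chain: C6 is a methylene carbon with a formal negative charge, N1 bears a formal positive charge, and a triple bond joins N1 to C3. The left-hand side of each member holds these two separate molecules. The right-hand side holds one uncharged molecule with a five-membered ring of four carbons and one nitrogen. That ring runs through C3, C5, C8, C6 and N1. In both members the right-hand side has two new bonds, C3-C5 and C6-C8. The C5-C8 triple bond of the left-hand side is a double bond on the right-hand side, and the triple bond at N1 is a double bond there too. No pair of bonded atoms comes apart. The one changed group sits on C3: a phenyl ring in the phenyl member, a hydrogen atom in the hydrogen member. On the left-hand side it stands directly on an atom whose bonds change, the carbon of the triple bond at N1. On the right-hand side it stands on that same atom, now a ring carbon that carries the new C3-C5 bond.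

A reaction energy is, for both members, the difference between the separate, relaxed molecules of the two sides, left-hand side subtracted from right-hand side; the structures of reactants and products were optimised once, at B3LYP-D3(BJ)/def2-SVP, and their harmonic frequencies come from that level too; what is compared throughout is the reaction energy at B3LYP-D3(BJ)/def2-SVP in the gas phase; lower means further towards the negative; at 1.0 kcal/mol or less apart, two reaction energies are too close to call; the conditions behind a free energy are an ideal gas at 1 atm for each molecule, and 298.15 K; where two molecules become one, the free motion of two is traded for vibration in one, and the entropy so lost puts the reaction energy in free energy above the electronic one.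

In electronic energy the phenyl member shows a reaction energy of -95.1 kcal/mol, the hydrogen member one of -95.3 kcal/mol: too close to call, the difference being 0.2 kcal/mol.

In free energy the reaction energy of the phenyl member is -74.5 kcal/mol and that of the hydrogen member -76.0 kcal/mol; the difference comes to 1.5 kcal/mol, and the lower value belongs to the hydrogen member.

The difference, the hydrogen member's reaction energy less the phenyl member's, is what a formal exchange would cost or give: the hydrogen member's reaction forwards together with the phenyl member's backwards.

On going from electronic energy to free energy the reaction energy of the phenyl member shifts by +20.6 kcal/mol, the one of the hydrogen member by +19.3 kcal/mol; the difference between the two changes by 1.3 kcal/mol, from -0.2 kcal/mol to -1.5 kcal/mol.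

Within the class (330 counted pairs from 305 reactions), one reaction energy shifts by 19.2 kcal/mol and a pair's difference by 0.4 kcal/mol (median sizes); in eight pairs out of ten the difference changes by 0.8 kcal/mol at most; ranking is possible in electronic energy for 193 pairs: in free energy the ranking comes out the same in 169, opposite in none, too close to call in 24; the pairs counted for the class include this pair.

Given a further pair from this class, take the difference as it stands in electronic energy and use that value in free energy: eight pairs out of ten stay within 0.8 kcal/mol; the ranking is kept in 169 of 193 ranked pairs; a difference changes by 0.4 kcal/mol in the median, a reaction energy on its own shifts by 19.2 kcal/mol: at least twice as much; agreement between the two settings is counted; the accuracy of the harmonic treatment is a separate matter.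

Held against that rule, this pair's difference changes by 1.3 kcal/mol, outside the rule's 0.8 kcal/mol; and a ranking is possible in free energy (the hydrogen member lower) but not in electronic energy.

How often such an estimate holds was counted on some computed cases of the class; for further cases it may hold less often.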